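Question: which bonds change, and between which labelled atoms, in the step `C[N+:9]([B-:3](F)(F)[CH2:5][C:8](C1CCC1)=[CH2:6])=[CH2:4]>>C[N:9]([B:3](F)F)[CH2:4][CH2:6][C:8](C1CCC1)=[CH2:5]`?

In the reactant, boron B3 carries two fluorines and a formal negative charge, and its other two bonds run to N9 and to the methylene carbon C5. N9 carries a methyl group and a formal positive charge, and it is double-bonded to C4, a methylene end. C5 is joined to C8, which bears a cyclobutyl group, a four-membered carbon ring, and a double bond to C6, a second methylene end.

As drawn, from left to right, this step is a transfer of the allyl group from boron to the imine carbon within the adduct of an allylborane with an imine, over a ring of six, giving an aminoborane.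

The new carbon-carbon bond C6-C4 forms between the two methylene ends, and C5-B3 breaks. C6-C8 drops to a single bond, C8-C5 rises to a double bond, and N9-C4 drops to a single bond. At the saddle point the reacting atoms B3, C5, C8, C6, C4 and N9 form a ring of six atoms, with the chair shape. In the product `[CH2:5]=[C:8]([CH2:6][CH2:4][N:9](C)[B:3](F)F)C1CCC1`, C4 and C6 are two methylene links in a new chain between N9 and C8, C5 is the methylene end on C8, B3 is a neutral boron with three bonds, and N9 is a neutral nitrogen with three single bonds.

Both barriers count from the reactant at its lowest located minimum, at B3LYP-D3(BJ)/def2-SVP, with geometries and harmonic frequencies of that level, as an ideal gas at 298.15 K and 1 atm; in this class one molecule passes through the saddle point. Zero-point energy, thermal enthalpy and entropy all change on the way up; the first two changes, and minus the temperature times the third, make the electronic barrier a free energy of activation. This step has an electronic barrier of 4.0 kcal/mol; in free energy it stands at 5.4 kcal/mol: a correction of +1.4 kcal/mol. One molecule keeps its translation and nearly all its rotation: the entropy term alone comes to +1.9 kcal/mol. The class is counted over 192 steps: their median correction is +1.6 kcal/mol, and four in five of them fall between +1.0 kcal/mol and +2.4 kcal/mol; the step told here lies inside that range. With only the electronic barrier of a further step in hand: add 1.6 kcal/mol, keep 0.8 kcal/mol as margin; at least four of five counted steps lay inside. For this step the sum is 5.6 kcal/mol, the computed barrier 5.4 kcal/mol: a gap of 0.2 kcal/mol, inside the margin.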